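I begin with what the forecaster could see. It could see the structures and the bonds that change. It could see no number of the calculation.

The step as drawn is `[NH:1]=[CH2:8].CC[C:4](O)([OH:3])[CH2:7]N>>CC[C:4](O)=[O:3].N[CH2:7][CH2:8][NH2:1]`. Partner A is `CC[C:4](O)([OH:3])[CH2:7]N`, which bears O3, C4, H3 and C7, and partner B is `[CH2:8]=[NH:1]`, which bears N1 and C8.

I read partner A atom by atom. C4 carries the ethyl group, two hydroxyl groups and C7. One of those hydroxyl groups is O3 with H3. C7 is a methylene that carries an amino group. Partner B has one double bond, from N1 to C8.

Now the bonds. C7-C4 breaks. H3-O3 breaks. C8-C7 forms. N1-H3 forms. C4-O3 rises to a double bond. C8-N1 drops to a single bond. So two bonds form and two break. H3 moves from O3 to N1, and C7 moves from C4 to C8. The reacting atoms form a ring of six atoms at the transition state.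

The forecaster reasoned that neutral cleavage of an unactivated carbon-carbon bond should be costly. It reasoned that the partners would be too weakly polarized to make this cheap. The forecaster guessed a figure for the barrier from that cost. The forecaster reasoned that the proton should sit roughly midway between O3 and N1. It reasoned that H3 would stay a little nearer O3 because the carbon-carbon cleavage should lag and because it mistakenly took N1 to turn basic only as C8 pyramidalizes, though an imine nitrogen already has a basic lone pair. The forecaster concluded that the transition state would be central because both carbon-carbon changes should be partial and the proton should be shared.

I turn to the calculation now, and I take the energy first. Energies are given in electronic energy at ωB97M-V/def2-TZVP//B3LYP-D3(BJ)/def2-SVP in the gas phase, unless something else is named, and a barrier is counted from the separated molecules. How high is the climb? On the geometries optimised at B3LYP-D3(BJ)/def2-SVP, the saddle point's and those of the minima on both sides, the barrier in electronic energy above the separated molecules in the gas phase comes to 46.4 kcal/mol at B3LYP-D3(BJ)/def2-SVP, 58.3 kcal/mol at M06-2X/def2-TZVP and 58.7 kcal/mol at ωB97M-V/def2-TZVP. The blind forecast of 32.0 kcal/mol for the barrier in electronic energy above the separated molecules at ωB97M-V/def2-TZVP//B3LYP-D3(BJ)/def2-SVP in the gas phase came out 26.7 kcal/mol too low. For the step as a whole, the calculation has a reaction energy in electronic energy between the separate, relaxed molecules of the two sides at ωB97M-V/def2-TZVP//B3LYP-D3(BJ)/def2-SVP in the gas phase that comes to -21.4 kcal/mol.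

Next I take the proton, on the nitrogen side. The optimised structures have an N1-H3 distance of 1.02 Å at the product end of the path and an N1-H3 distance of 1.06 Å at the transition state. The forecast of 1.40 Å for N1-H3 came out 0.34 Å too long.

Now the oxygen side of the same proton. The path holds an H3-O3 distance of 0.99 Å at the reactant end of the path and an H3-O3 distance of 1.60 Å at the transition state. The forecast of 1.15 Å for H3-O3 came out 0.45 Å too short.

The carbon frame comes next. The bond that breaks shows a C7-C4 distance of 1.55 Å at the reactant end of the path and a C7-C4 distance of 2.15 Å at the transition state. The bond that forms shows a C8-C7 distance of 1.53 Å at the product end of the path and a C8-C7 distance of 2.53 Å at the transition state.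

Now I want the electrons. By bond order is meant the Wiberg bond order in the IAO basis, by charge the IAO charge, at B3LYP-D3(BJ)/def2-SVP. The computed path puts a charge of -0.15 e on C7 at the reactant end of the path and a charge of -0.33 e on C7 at the transition state. Between the partners, partner A has taken up 0.18 e of charge at the transition state, and partner B has given up 0.18 e of charge at the transition state.

The two remaining bonds are the ones that carry the double-bond shift. They stand at C4-O3 with a bond order of 1.45 at the transition state and C8-N1 with a bond order of 1.59.

How far has each bond come? C8-C7 stands at 24% of its change in bond order, and C7-C4 stands at 54% of its change in bond order. On the proton's side, N1-H3 stands at 78% of its change in bond order, and H3-O3 stands at 82% of its change in bond order. The four forming and breaking bonds have made 59% of their change in bond order on average. The step has a synchronicity of 0.77 at the transition state. The blind forecast that the transition state would be central holds: the saddle point is central.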